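`O=[C:4]=[CH:2]Br.FC(F)[CH:3]=[O:9]>>O=[C:4]1[C@H:2](Br)[C@@H:3](C(F)F)[O:9]1`

`O=[C:4]=[CH:2]Br.C1COC([CH:3]=[O:9])O1>>O=[C:4]1[C@H:2](Br)[C@@H:3](C2OCCO2)[O:9]1`

Taken from left to right as drawn, the one reaction is a [2+2] cycloaddition of a ketene with a carbonyl compound to a beta-lactone and so is the other.

One swap separates the two: C3 carries a difluoromethyl group in the difluoromethyl member and a 1,3-dioxolan-2-yl group in the 1,3-dioxolan-2-yl member. Left-hand side, for both members: the ketene, with C4 doubly bonded to C2 and to its own oxygen and with bromine on C2, plus an aldehyde, with C3 doubly bonded to O9. Right-hand side, for both: one molecule, a beta-lactone with a four-membered ring. Going round that ring, the atoms are C2, C3, O9 and C4. New on the right are the bonds C2-C3 and C4-O9. C2-C4 drops to a single bond, and C3-O9 drops to a single bond. The changed group sits on C3, one of the atoms whose bonds change: the aldehyde carbon on the left, a ring carbon between C2 and O9 on the right. In the difluoromethyl group, the attached carbon bears two fluorines and a hydrogen. The other group is a five-membered ring of three carbons and two oxygens, attached through the carbon between the two oxygens. Those oxygens, like the fluorines, stand one atom further off from C3.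

Only the medium changes; the reaction energies stay electronic and at B3LYP-D3(BJ)/def2-SVP; lower means more negative or less positive, and a lower member is named only where the two differ by more than 1.0 kcal/mol; both reaction energies are defined alike: the difference between the separate, relaxed molecules of the two sides, with the left-hand side subtracted; the four numbers rest on the structures optimised in the gas phase.

In the gas phase, -40.4 kcal/mol is computed as the reaction energy of the difluoromethyl member, -42.1 kcal/mol as that of the 1,3-dioxolan-2-yl member; the 1,3-dioxolan-2-yl member's reaction energy is the lower of the two, by 1.7 kcal/mol.

The difluoromethyl member has a reaction energy of -41.2 kcal/mol in a conductor-like polarizable continuum model of acetonitrile, the 1,3-dioxolan-2-yl member one of -41.4 kcal/mol, 0.2 kcal/mol from each other: no lower member is named.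

Subtracting the difluoromethyl member's reaction energy from the 1,3-dioxolan-2-yl member's gives the energy of a formal exchange: the 1,3-dioxolan-2-yl member's reaction forwards, the difluoromethyl member's backwards.

The difluoromethyl member's reaction energy shifts by -0.8 kcal/mol between the gas phase and the conductor-like model of acetonitrile; the 1,3-dioxolan-2-yl member's shifts by +0.7 kcal/mol; that takes the difference from -1.7 kcal/mol to -0.2 kcal/mol: a change of 1.5 kcal/mol.

Within the class (461 counted pairs from 357 reactions), a reaction energy shifts by 0.5 kcal/mol in the median, a difference by 0.3 kcal/mol (sizes only); eight in ten differences change by 0.8 kcal/mol at most; for the 393 pairs that can be ranked in the gas phase, the ranking in the conductor-like model of acetonitrile is the same in 383, reversed in none and too close to call in 10; this pair is part of that count.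

If the pair is a new one of this class, no correction is applied: the difference in the gas phase is taken over in the conductor-like model of acetonitrile, and eight times out of ten that misses by 0.8 kcal/mol or less; of the 393 ranked pairs the ranking survives in 383; the 0.3 kcal/mol of a difference compares with 0.5 kcal/mol for a reaction energy on its own: larger, though not double; the accuracy of the continuum model is not what these counts test.

The rule, applied to this pair, misses by 1.5 kcal/mol, outside the 0.8 kcal/mol allowed; the ranking that can be given in the gas phase, with the 1,3-dioxolan-2-yl member lower, is too close to call in the conductor-like model of acetonitrile.

How often such an estimate holds was counted on some computed cases of the class; for further cases it may hold less often.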